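The isopropyl member is `CC(C)[C@H:9]([CH2:8][CH:4]=[CH2:7])[CH:2]=[CH2:1]>>CC(C)/[CH:9]=[CH:2]\[CH2:1][CH2:7][CH:4]=[CH2:8]`, and the trimethylsilyl member is `C[Si](C)(C)[C@H:9]([CH2:8][CH:4]=[CH2:7])[CH:2]=[CH2:1]>>C[Si](C)(C)/[CH:9]=[CH:2]\[CH2:1][CH2:7][CH:4]=[CH2:8]`. One class holds both reactions shown: taken from left to right as drawn, either one is a Cope rearrangement.

The same six labelled carbons carry the change in both reactions, and the same bonds are made and lost among them. On the left-hand side of each stands an open-chain diene whose chain of reacting atoms runs C1, C2, C9, C8, C4, C7. On the right-hand side stands another open-chain diene, and its chain runs C9, C2, C1, C7, C4, C8. The right-hand side has a new single bond, C7-C1, that the left-hand side lacks, and C8-C9 is gone. C9-C2 and C4-C8 are single on the left-hand side and double on the right-hand side, while C2-C1 and C7-C4 are double on the left-hand side and single on the right-hand side. One group differs: the isopropyl member carries an isopropyl group where the trimethylsilyl member carries a trimethylsilyl group. On both sides of each reaction, that group is bonded directly to C9, an atom whose bonds change. On the left-hand side C9 is also bonded to C2, C8 and a hydrogen; on the right-hand side it is one end of the C9-C2 double bond.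

What is compared throughout is the reaction energy at B3LYP-D3(BJ)/def2-SVP in the gas phase; reaction energies are ranked with their signs, the more negative being the lower, and not ranked at 1.0 kcal/mol or less apart; the four numbers rest on the structures optimised at B3LYP-D3(BJ)/def2-SVP, on which the harmonic frequencies are computed at the same level; both reaction energies are defined alike: the difference between the reactant and the product, each at its lowest located minimum, with the left-hand side subtracted; free energy is meant at 298.15 K, with each molecule as an ideal gas at 1 atm. Taken in electronic energy, the reaction energy is -1.4 kcal/mol in the isopropyl member's case and -1.1 kcal/mol in the trimethylsilyl member's: too close to call, the difference being 0.3 kcal/mol. For the reaction energy in free energy the calculation returns -3.0 kcal/mol for the isopropyl member and -0.2 kcal/mol for the trimethylsilyl member: the isopropyl member is lower in reaction energy by 2.8 kcal/mol. Run the trimethylsilyl member's reaction forwards and the isopropyl member's backwards, on paper: the energy of that exchange is the trimethylsilyl member's reaction energy less the isopropyl member's. On going from electronic energy to free energy the reaction energy of the isopropyl member shifts by -1.6 kcal/mol, the one of the trimethylsilyl member by +0.9 kcal/mol; with its sign, the difference is +0.3 kcal/mol before and +2.8 kcal/mol after the change, 2.5 kcal/mol apart. Within the class (218 counted pairs from 172 reactions), a pair's difference changes by a median of 0.7 kcal/mol, against 0.6 kcal/mol for a reaction energy alone, both as sizes; in eight pairs out of ten the change is 1.1 kcal/mol or less; for the 157 pairs that can be ranked in electronic energy, the ranking in free energy is the same in 135, reversed in none and too close to call in 22; this pair is one of the pairs counted for the class. For a pair of the class that was not counted, take the difference in free energy to be its value in electronic energy: within 1.1 kcal/mol of that value eight times out of ten; in 135 of the 157 ranked pairs the lower member stays the same; in this class one reaction energy alone shifts no more than a difference changes: 0.6 kcal/mol against 0.7 kcal/mol in the median; the 1.1 kcal/mol reflects how the differences scatter, not how accurate the harmonic treatment is. Carried over unchanged, this pair's difference would be off by 2.5 kcal/mol, outside the 1.1 kcal/mol allowed; in electronic energy no lower member can be named, while in free energy the isopropyl member lies lower.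

How often such an estimate holds was counted on some computed cases of the class; for further cases it may hold less often.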